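Student: When these two molecules join into a ring, how can I follow what the atoms do from one end of the path to the other?

Tutor: Start at the reactant end, with every bond still as drawn. One partner is `CC(=O)[CH:4]=[N+:2]=[N-:6]`. Its carbon C4 carries an acetyl group and is double-bonded to N2, which bears the formal positive charge; N2 is double-bonded to the terminal N6, which bears the formal negative charge. The other partner is `C/[CH:1]=[CH:3]/C=O`, an alkene in which C1 carries a methyl group and C3 carries the aldehyde group. The product is `CC(=O)[C@@H:4]1[N:2]=[N:6][C@H:3](C=O)[C@H:1]1C`, a ring of five atoms running C4, N2, N6, C3, C1.

Compare the drawings and the list of changes writes itself. Two bonds form: C4-C1 forms, and N6-C3 forms. C4-N2 drops to a single bond, and so does C1-C3. The link between the two nitrogen atoms stays a drawn double bond on both sides, so the drawings are silent about it. At the transition state the reacting atoms form a ring of five atoms.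

That leaves questions which the drawings leave open. Where along the path does the transition state lie? How far has each of the two new bonds come there? How high is the climb?

Two conventions are needed for the numbers: bond orders are Wiberg bond orders in the IAO basis, and what follows is electronic energy at B3LYP-D3(BJ)/def2-SVP in the gas phase wherever nothing else is named, with each barrier counted from the complex of the two partners.

Now walk. Near the start of the stretch, look at the two gaps that have to close, the one from C4 to C1 and the one from N6 to C3. In the calculation, at 3% of the stretch of the path in which the bonds change the electronic energy at B3LYP-D3(BJ)/def2-SVP in the gas phase is 7.3 kcal/mol above the complex of the two partners, with C4-C1 at 2.57 Å (bond order 0.08), N6-C3 at 2.69 Å (0.04).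

Next, look for the top of the path. According to the computed path, the transition state comes at 39% of the stretch of the path in which the bonds change, and judged by how far the bond changes have come, the transition state is early. Which of the two new bonds has come further at that point? There, at the transition state, C4-C1 is further along than N6-C3. Is there any pause between the changes? Computed bond orders show that along the path the bonds change in one stage.

For the height, the saddle point stands for a 17.2 kcal/mol barrier in electronic energy above the complex of the two partners at B3LYP-D3(BJ)/def2-SVP in the gas phase. A single-point energy on the same geometry yields an 18.7 kcal/mol barrier in electronic energy above the complex of the two partners at ωB97M-V/def2-TZVP//B3LYP-D3(BJ)/def2-SVP in the gas phase.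

Finally, go on past the top toward the product end and look again at the same two gaps, now as sides of the ring that is closing. What do their lengths and bond orders say there, and where does the energy stand? The calculation finds that at 74% of the stretch of the path in which the bonds change the electronic energy at B3LYP-D3(BJ)/def2-SVP in the gas phase is 2.7 kcal/mol above the complex of the two partners, with C4-C1 at 1.61 Å (bond order 0.89), N6-C3 at 2.03 Å (0.60).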